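A: Start from `FC(F)(F)/[CH:1]=[CH:9]\[O:3][CH2:7][CH:2]=[CH2:8]`. One bond has to be made, C1-C8, between the carbon that bears the trifluoromethyl group and the terminal methylene of the allyl group. One bond has to be broken, O3-C7, the link from the ether oxygen to its methylene.

B: And the four bonds between those two?

A: C9-O3 rises to a double bond and C7-C2 rises to a double bond. C1-C9 drops to a single bond and C2-C8 drops to a single bond. What results is the aldehyde `FC(F)(F)[C@H:1]([CH2:8][CH:2]=[CH2:7])[CH:9]=[O:3]`, with the allyl group now on C1.

B: What shape do the reacting atoms take at the saddle point?

A: They form a ring of six atoms, a chair. That geometry, like the minima on both sides, was optimised at B3LYP-D3(BJ)/def2-SVP in the gas phase; every other level is a single point on those geometries.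

B: Then the open questions. How high is the barrier at the geometry's own level, and what does each other level do to it? Fix the convention before any number.

A: Here energies are given in electronic energy at B3LYP-D3(BJ)/def2-SVP in the gas phase, unless something else is named, and a barrier is counted from the reactant at its lowest located minimum. For the climb to the chair the calculation finds a 26.1 kcal/mol barrier in electronic energy above the reactant at its lowest located minimum at B3LYP-D3(BJ)/def2-SVP in the gas phase.

B: Shifts next, one level after another. Keep the basis set and exchange the functional.

A: In electronic energy in the gas phase, the change from B3LYP-D3(BJ)/def2-SVP to PBE0-D3(BJ)/def2-SVP//B3LYP-D3(BJ)/def2-SVP raises the barrier, counted from the reactant at its lowest located minimum, by 3.0 kcal/mol.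

B: And the Minnesota level?

A: In electronic energy in the gas phase, the change from B3LYP-D3(BJ)/def2-SVP to M06-2X/6-31G(d)//B3LYP-D3(BJ)/def2-SVP raises the barrier, counted from the reactant at its lowest located minimum, by 4.3 kcal/mol.

B: That leaves the range-separated pair, one basis set after the other.

A: In electronic energy in the gas phase, the change from B3LYP-D3(BJ)/def2-SVP to ωB97X-D/6-311+G(d,p)//B3LYP-D3(BJ)/def2-SVP raises the barrier, counted from the reactant at its lowest located minimum, by 5.0 kcal/mol. For its partner, in electronic energy in the gas phase, the change from B3LYP-D3(BJ)/def2-SVP to ωB97X-D/def2-TZVP//B3LYP-D3(BJ)/def2-SVP raises the barrier, counted from the reactant at its lowest located minimum, by 6.3 kcal/mol.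

B: Now the barriers themselves.

A: Side by side, on the geometries optimised at B3LYP-D3(BJ)/def2-SVP, the saddle point's and those of the minima on both sides, the barrier in electronic energy above the reactant at its lowest located minimum in the gas phase comes to 26.1 kcal/mol at B3LYP-D3(BJ)/def2-SVP, 30.3 kcal/mol at M06-2X/6-31G(d), 29.1 kcal/mol at PBE0-D3(BJ)/def2-SVP, 31.0 kcal/mol at ωB97X-D/6-311+G(d,p) and 32.4 kcal/mol at ωB97X-D/def2-TZVP.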